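`CO[C:6]1=[CH:3][C@@H:7](c2cccnc2)[C:5]1=O`

A methoxy group stands on C6, a carbonyl oxygen on C5 and a pyridine ring on C7 in the reaction as drawn, `CO[C:6]1=[CH:3][C@@H:7](c2cccnc2)[C:5]1=O>>CO[C:6](/[CH:3]=[CH:7]/c1cccnc1)=[C:5]=O`. As drawn, from left to right, this step is an electrocyclic ring opening of a cyclobutenone to a vinylketene. The reactant holds a four-membered ring made of carbon atoms alone. Around that ring the sequence runs C5, C6, C3, C7, with a ketone at C5 and a double bond between C6 and C3. The methoxy group is attached to an alkene carbon, and that carbon is bonded directly to the carbonyl carbon. C3 carries one hydrogen. C7 carries one hydrogen and the pyridine ring, is bonded to both C3 and C5, and is drawn as a stereocentre. The pyridine ring is joined through a carbon one atom removed from its nitrogen. The product is an open chain. C5 is now its terminal ketene carbon, doubly bonded to oxygen and to C6. C6 bears the methoxy group and the alkenyl chain, in which the pyridine ring and C6 are drawn trans across C3 and C7. C5-C7 breaks. C5-C6 rises to a double bond. C3-C7 rises to a double bond. C6-C3 drops to a single bond. No bond joins two atoms that were unbonded in the reactant. One set of geometries, optimised at B3LYP-D3(BJ)/def2-SVP, serves both levels; by reaction energy is meant the difference between the minima at the two ends of the path; electronic energies in the gas phase are used throughout. This step's reaction energy is 8.1 kcal/mol at M06-2X/def2-TZVP and 10.7 kcal/mol at ωB97M-V/def2-TZVP, a shift of +2.6 kcal/mol. In this class, with 127 steps counted, the median shift is +2.6 kcal/mol and eight of ten fall between +2.1 kcal/mol and +3.4 kcal/mol; among those counted, this step lies inside that span. For a further step of this class, add 2.6 kcal/mol to the value at M06-2X/def2-TZVP, and the result estimates its reaction energy at ωB97M-V/def2-TZVP, usually to within 0.8 kcal/mol, that span's farthest reach from its median; what the margin covers is the shift's spread among the counted steps, not the error of either level. On this step 8.1 kcal/mol plus 2.6 kcal/mol gives 10.7 kcal/mol, which is the value computed at ωB97M-V/def2-TZVP to the tenth.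

How often such an estimate holds was counted on some computed cases of the class; for further cases it may hold less often.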